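`CC(C)CC[N:2](C)C.[CH3:9][F:8]`

N2 carries two methyl groups and a branched chain of five carbons, and the branch point is the third carbon out from N2. C9 bears three hydrogens and F8, with no other group on it. The reaction as drawn is `CC(C)CC[N:2](C)C.[CH3:9][F:8]>>CC(C)CC[N+:2](C)(C)[CH3:9].[F-:8]`. N2 is neutral on the left and carries a positive formal charge on the right, while F8 ends up as a free fluoride ion with a negative charge. The N2-C9 bond forms and the C9-F8 bond breaks. As drawn, from left to right, this step is a Menshutkin reaction (an amine with an alkyl halide).

What would one expect of the climb from these structures alone? The forecaster thought the alkyl groups on N2 would make it a good nucleophile. The forecaster judged the methyl carbon an ideal electrophile for backside displacement. The forecaster expected the barrier to be governed mainly by the leaving group. The forecaster reasoned that fluoride would be a poor leaving group, with a strong bond to carbon and a poorly delocalized charge. The carbon-fluorine bond was expected to need substantial stretching before solvation could help the departing fluoride.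

And the end of the step? The forecaster reasoned that a polar continuum would stabilize both ions well. The forecaster thought that the carbon-fluorine bond lost would be stronger than the new nitrogen-carbon bond. The forecaster concluded that the balance of these should leave the step downhill.

How high is the saddle point? Unless something else is named, an energy here is an electronic energy at ωB97M-V/def2-TZVP on geometries from B3LYP-D3(BJ)/ma-def2-SVP (with p functions on hydrogen) in a conductor-like polarizable continuum model of acetonitrile, and a barrier is counted from the separated molecules; the geometries were optimised in that medium too. For this step the calculation arrives at a barrier of 20.6 kcal/mol in electronic energy above the separated molecules at ωB97M-V/def2-TZVP//B3LYP-D3(BJ)/ma-def2-SVP (with p functions on hydrogen) in a conductor-like polarizable continuum model of acetonitrile. The blind forecast of 28.0 kcal/mol for the barrier in electronic energy above the separated molecules at ωB97M-V/def2-TZVP//B3LYP-D3(BJ)/ma-def2-SVP (with p functions on hydrogen) in a conductor-like polarizable continuum model of acetonitrile was 7.4 kcal/mol too high.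

From where else can that climb be counted? The two partners can also start as a complex, a minimum of its own at the reactant end of the path. That starting point yields a barrier of 20.5 kcal/mol in electronic energy above the complex of the two partners at ωB97M-V/def2-TZVP//B3LYP-D3(BJ)/ma-def2-SVP (with p functions on hydrogen) in a conductor-like polarizable continuum model of acetonitrile. The two starting points can also be compared at the level of the geometries. The barrier in electronic energy at B3LYP-D3(BJ)/ma-def2-SVP (with p functions on hydrogen) in a conductor-like polarizable continuum model of acetonitrile counted from the complex of the two partners and that counted from the separated molecules lie 0.9 kcal/mol apart, which counts as about the same. The depth of the complex is no sharp number here: in a double-zeta basis close partners borrow each other's basis functions, and that lowers both the complex and the transition state by a few kcal/mol against the separated molecules.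

What happens when the structures stay as they are and the method and basis set change? With the saddle point and the minima on both sides kept as optimised at B3LYP-D3(BJ)/ma-def2-SVP (with p functions on hydrogen), the barrier in electronic energy above the separated molecules in a conductor-like polarizable continuum model of acetonitrile comes to 14.5 kcal/mol at B3LYP-D3(BJ)/ma-def2-SVP (with p functions on hydrogen), 16.9 kcal/mol at B3LYP-D3(BJ)/def2-TZVP, 20.7 kcal/mol at ωB97X-D/def2-TZVP and 20.6 kcal/mol at ωB97M-V/def2-TZVP.

Last comes the medium around the molecules. How far does the continuum move the barrier? Going from the gas phase to a conductor-like polarizable continuum model of dichloromethane at B3LYP-D3(BJ)/ma-def2-SVP (with p functions on hydrogen), both on the geometries optimised in a conductor-like polarizable continuum model of acetonitrile, in electronic energy, lowers the barrier, counted from the separated molecules, by 11.8 kcal/mol. Likewise, going from the gas phase to a conductor-like polarizable continuum model of acetonitrile at B3LYP-D3(BJ)/ma-def2-SVP (with p functions on hydrogen), both on the geometries optimised in a conductor-like polarizable continuum model of acetonitrile, in electronic energy, lowers the barrier, counted from the separated molecules, by 13.2 kcal/mol. Finally, going from the gas phase to a conductor-like polarizable continuum model of water at B3LYP-D3(BJ)/ma-def2-SVP (with p functions on hydrogen), both on the geometries optimised in a conductor-like polarizable continuum model of acetonitrile, in electronic energy, lowers the barrier, counted from the separated molecules, by 13.4 kcal/mol.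

Where does the step lead? The calculation reaches a reaction energy in electronic energy between the separate, relaxed molecules of the two sides at ωB97M-V/def2-TZVP//B3LYP-D3(BJ)/ma-def2-SVP (with p functions on hydrogen) in a conductor-like polarizable continuum model of acetonitrile that comes to 2.2 kcal/mol. The blind forecast of -4.0 kcal/mol for the reaction energy in electronic energy between the separate, relaxed molecules of the two sides at ωB97M-V/def2-TZVP//B3LYP-D3(BJ)/ma-def2-SVP (with p functions on hydrogen) in a conductor-like polarizable continuum model of acetonitrile was 6.2 kcal/mol too low. The path has a reaction energy in electronic energy between the minima at the two ends of the path at ωB97M-V/def2-TZVP//B3LYP-D3(BJ)/ma-def2-SVP (with p functions on hydrogen) in a conductor-like polarizable continuum model of acetonitrile that comes to -2.0 kcal/mol. Its ends also carry a reaction energy in electronic energy between the minima at the two ends of the path at B3LYP-D3(BJ)/ma-def2-SVP (with p functions on hydrogen) in a conductor-like polarizable continuum model of acetonitrile that comes to -11.8 kcal/mol. The def2-TZVP basis has no diffuse functions, and so puts the fluoride ion too high in energy. B3LYP-D3(BJ)/ma-def2-SVP has them, and is the better guide here: it gives this step an electronic reaction energy of -11.8 kcal/mol between the two ends of the path.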